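`N#Cc1ccc(/[C:2]([CH:10]=[CH2:1])=[CH:11]/[CH:7]=[CH:9]\[CH3:3])cc1>>N#Cc1ccc([C:2](=[CH:10]/[CH3:1])/[CH:11]=[CH:7]\[CH:9]=[CH2:3])cc1` and `CCOC(=O)/[C:2]([CH:10]=[CH2:1])=[CH:11]/[CH:7]=[CH:9]\[CH3:3]>>CCOC(=O)[C:2](=[CH:10]/[CH3:1])/[CH:11]=[CH:7]\[CH:9]=[CH2:3]`.

Taken from left to right as drawn, the one reaction is a [1,7]-sigmatropic hydrogen shift and so is the other.

Same in the 4-cyanophenyl member and the ethoxycarbonyl member: an open chain of seven carbons, in the order C1, C10, C2, C11, C7, C9, C3, with one substituent on it, and the same named atoms doing the same things. Left-hand side in both: a triene with a methylene end at C1 and a methyl end at C3, which carries H3. Right-hand side in both: again a triene, now with the methylene end at C3 and the methyl end at C1, which carries the former H3. Bonds, told once for both members. New on the right: H3-C1 forms, and C3-C9, C7-C11 and C2-C10 each rise to a double bond. Gone from the left: H3-C3 breaks, and C9-C7, C11-C2 and C10-C1 each drop to a single bond. The one change between the members is the group on C2. In the 4-cyanophenyl member, a benzene ring is bonded to C2 through one ring carbon, with a cyano group para to that carbon. In the ethoxycarbonyl member, the carbonyl carbon of an ethyl ester group is bonded to C2. On each side the group stands directly on C2, an atom whose bonds change. C10 separates it from C1; C11, C7 and C9 separate it from C3.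

Lower means more negative or less positive, and a lower member is named only where the two differ by more than 1.0 kcal/mol; at neither level is a structure relaxed again: reactants and products stand as optimised at B3LYP-D3(BJ)/def2-SVP; gas phase and electronic energy are common to the four reaction energies; a reaction energy is, for both members, the difference between the reactant and the product, each at its lowest located minimum, left-hand side subtracted from right-hand side.

Taken at B3LYP-D3(BJ)/def2-SVP, the reaction energy is 1.4 kcal/mol in the 4-cyanophenyl member's case and 0.6 kcal/mol in the ethoxycarbonyl member's: too close to call, the difference being 0.8 kcal/mol.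

The 4-cyanophenyl member's reaction energy at ωB97M-V/def2-TZVP amounts to 0.8 kcal/mol, the ethoxycarbonyl member's to -2.1 kcal/mol: a difference of 2.9 kcal/mol, and the ethoxycarbonyl member lies lower.

The ethoxycarbonyl member's reaction energy less the 4-cyanophenyl member's equals the energy of an exchange on paper, in which the ethoxycarbonyl member's reaction runs forwards and the 4-cyanophenyl member's backwards.

The 4-cyanophenyl member's reaction energy shifts by -0.6 kcal/mol between B3LYP-D3(BJ)/def2-SVP and ωB97M-V/def2-TZVP; the ethoxycarbonyl member's shifts by -2.7 kcal/mol; that takes the difference from -0.8 kcal/mol to -2.9 kcal/mol: a change of 2.1 kcal/mol.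

Within the class (164 counted pairs from 66 reactions), one reaction energy shifts by 0.7 kcal/mol and a pair's difference by 1.2 kcal/mol (median sizes); in eight pairs out of ten the difference changes by 2.3 kcal/mol at most; ranking is possible at B3LYP-D3(BJ)/def2-SVP for 96 pairs: at ωB97M-V/def2-TZVP the ranking comes out the same in 80, opposite in none, too close to call in 16; this pair was itself counted.

If the pair is a new one of this class, the difference at ωB97M-V/def2-TZVP can be put equal to the one at B3LYP-D3(BJ)/def2-SVP, a rule that is off by 2.3 kcal/mol or less eight times out of ten; the lower member stays the lower in 80 of 96 pairs that can be ranked; single reaction energies are shifted no more than differences in this class: 0.7 kcal/mol against 1.2 kcal/mol in the median; whether either level is right in itself, these counts do not say.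

Carried over unchanged, this pair's difference would be off by 2.1 kcal/mol, within the 2.3 kcal/mol allowed; and a ranking is possible at ωB97M-V/def2-TZVP (the ethoxycarbonyl member lower) but not at B3LYP-D3(BJ)/def2-SVP.

How often such an estimate holds was counted on some computed cases of the class; for further cases it may hold less often.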